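Start with what you can read off the drawing, the groups that sit on and next to the reacting atoms: `CCOC(=O)[C@:3](C)([CH2:1][CH:7]=[CH2:5])[CH:2]=[CH2:8]>>CCOC(=O)/[C:3](C)=[CH:2]/[CH2:8][CH2:5][CH:7]=[CH2:1]`. As drawn, from left to right, this step is a Cope rearrangement. What sits on C3? You find four different groups on that one carbon: a methyl group, the ethyl ester group, a vinyl group made of C2 and C8, and an allyl group made of C1, C7 and C5. C3 is therefore a stereocentre as drawn, and C5 and C8 are both methylene ends. C1 is a methylene too, and it joins the allyl group to C3. Which bonds change? C1-C3 breaks and C5-C8 forms. C5-C7 drops to a single bond, as does C2-C8, while C7-C1 and C3-C2 each rise to a double bond. What is new in the product? It is an open-chain ester in which C3 bears the methyl and ester groups and is doubly bonded to C2, with the ester group drawn across that double bond from C8. C8 and C5 are now linked methylene groups, and C1 is the methylene end of a new terminal vinyl group.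

The two barriers are taken from the reactant at its lowest located minimum; one level serves throughout, B3LYP-D3(BJ)/def2-SVP in the gas phase, for geometries and harmonic frequencies too; in this class one molecule passes through the saddle point. Zero-point energy is what a molecule's vibrations keep at absolute zero; a barrier takes in its change from starting point to saddle point. With zero-point energy the barrier of this step reads 26.4 kcal/mol, in electronic energy 27.1 kcal/mol: they differ by the correction, -0.7 kcal/mol. 506 steps counted for the class: a median correction of -1.1 kcal/mol, four in five between -1.5 kcal/mol and -0.5 kcal/mol; this step's correction lies inside that range. For a further step of the class: its electronic barrier less 1.1 kcal/mol, margin 0.6 kcal/mol: enough in at least four of five counted steps. On this step the rule predicts 26.0 kcal/mol, the calculation finds 26.4 kcal/mol, 0.4 kcal/mol away, inside the margin. For steps of this kind the more reliable ωB97M-V/def2-TZVP puts the electronic barrier about 7 kcal/mol higher than B3LYP-D3(BJ)/def2-SVP does, which would make it about 34 kcal/mol for this step.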